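`COC(=O)[N-:9]/[N+:3](C)=[N:1]/C.c1coc([C:4]#[CH:2])n1`

In the chain of three nitrogens, N9 carries the ester group and the formal negative charge, N3 carries a methyl group and the formal positive charge, and N1 carries a methyl group. On the alkyne, C4 bears the oxazole ring and C2 bears a hydrogen. The reaction as drawn is `COC(=O)[N-:9]/[N+:3](C)=[N:1]/C.c1coc([C:4]#[CH:2])n1>>COC(=O)[N:9]1[N:3](C)[N:1](C)[C:4](c2ncco2)=[CH:2]1`.

As drawn, from left to right, this step is a 1,3-dipolar cycloaddition of an azimine to an alkyne.

What has to change? N1-C4 forms and N9-C2 forms. N1-N3 drops to a single bond, and C4-C2 drops to a double bond. The product holds a five-membered ring with three adjacent nitrogens.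

What would the structures lead one to expect for the climb? The forecaster reasoned that the ester conjugation at N9 would be partly given up on the way to the saddle point. It thought the strong pi bond of the alkyne would add to the cost. The forecaster concluded that both would push the barrier up, and it judged the step still accessible.

And for the energy of the whole step? The forecaster reasoned that two strong new bonds would replace a carbon-carbon pi bond and the nitrogen-nitrogen pi bond, and it expected a strong release of energy from that exchange. It expected three adjacent nitrogen lone pairs in a small ring to cost energy, along with the lost conjugation at N9. The forecaster concluded that these costs would take back part of that gain and that the step should stay exothermic.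

How high is the barrier? Barriers are counted from the separated molecules; unless something else is named they are given in electronic energy, in the gas phase, at ωB97M-V/def2-TZVP//B3LYP-D3(BJ)/def2-SVP. The calculation finds a barrier of 8.6 kcal/mol in electronic energy above the separated molecules at ωB97M-V/def2-TZVP//B3LYP-D3(BJ)/def2-SVP in the gas phase. The blind forecast of 18.0 kcal/mol for the barrier in electronic energy above the separated molecules at ωB97M-V/def2-TZVP//B3LYP-D3(BJ)/def2-SVP in the gas phase came out 9.4 kcal/mol too high.

What do the vibrations do to this climb? The next kind of energy brings a barrier of 9.5 kcal/mol in electronic energy with zero-point energy above the separated molecules at ωB97M-V/def2-TZVP//B3LYP-D3(BJ)/def2-SVP in the gas phase. Enthalpy then brings a barrier of 9.3 kcal/mol in enthalpy above the separated molecules at ωB97M-V/def2-TZVP//B3LYP-D3(BJ)/def2-SVP in the gas phase.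

What of the free energy? This is the height of the saddle point that enters the rate constant of the step. The saddle point stands at a barrier of 22.4 kcal/mol in free energy (harmonic, 1 atm) above the separated molecules at ωB97M-V/def2-TZVP//B3LYP-D3(BJ)/def2-SVP in the gas phase. Going from electronic energy to free energy (harmonic, 1 atm) at B3LYP-D3(BJ)/def2-SVP in the gas phase raises the barrier, counted from the separated molecules, by 13.7 kcal/mol. The treatment of the low modes gives a barrier of 23.3 kcal/mol in free energy (low modes after Grimme, 1 atm) above the separated molecules at ωB97M-V/def2-TZVP//B3LYP-D3(BJ)/def2-SVP in the gas phase.

What of the standard state? The other standard state gives a barrier of 20.5 kcal/mol in free energy (harmonic, 1 M) above the separated molecules at ωB97M-V/def2-TZVP//B3LYP-D3(BJ)/def2-SVP in the gas phase. The low-mode treatment there gives a barrier of 21.4 kcal/mol in free energy (low modes after Grimme, 1 M) above the separated molecules at ωB97M-V/def2-TZVP//B3LYP-D3(BJ)/def2-SVP in the gas phase.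

Where does the step lead? The path has a reaction energy of -50.8 kcal/mol in electronic energy between the minima at the two ends of the path at B3LYP-D3(BJ)/def2-SVP in the gas phase. The same path also has a reaction energy of -50.9 kcal/mol in electronic energy between the minima at the two ends of the path at ωB97M-V/def2-TZVP//B3LYP-D3(BJ)/def2-SVP in the gas phase. The step carries a reaction energy of -68.7 kcal/mol in electronic energy between the separate, relaxed molecules of the two sides at ωB97M-V/def2-TZVP//B3LYP-D3(BJ)/def2-SVP in the gas phase. The blind forecast of -28.0 kcal/mol for the reaction energy in electronic energy between the separate, relaxed molecules of the two sides at ωB97M-V/def2-TZVP//B3LYP-D3(BJ)/def2-SVP in the gas phase came out 40.7 kcal/mol too high.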